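Start at the reactant end of the path, where no bond has started to change, and keep your eye on the reaction as drawn: `Br[C:8](=[CH2:4])[CH:3]=[O:2].CCO[CH:5]=[CH2:7]>>CCO[C@@H:5]1[CH2:4][C:8](Br)=[CH:3][O:2][CH2:7]1`. You have two neutral molecules in front of you. What are they? The left one is an unsaturated aldehyde that carries a bromine atom, and the right one is ethyl vinyl ether. As drawn, from left to right, this step is a hetero-Diels-Alder reaction of a heterodiene with an alkene.

Now take the aldehyde apart with me. Its chain of four atoms runs O2, C3, C8, C4: O2 is double-bonded to C3, C3 is singly bonded to C8, and C8 is double-bonded to C4. What sits on these atoms? C3 is the aldehyde carbon and bears one hydrogen. C8 bears the bromine. C4 is a methylene end with two hydrogens. The bromine therefore stands on an inner atom of the chain, beside both C3 and C4.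

Turn to the ether. C5 and C7 are joined by the double bond. C5 bears one hydrogen and the ethoxy group, attached through the ether oxygen. C7 is a methylene end with two hydrogens and no substituent, and it stands right beside the ethoxy-bearing carbon.

Which atom meets which? Read the product. C4 is bonded to C5 there, so C4-C5 is a new bond, joining the methylene end of the chain to the ethoxy-bearing carbon. O2 is bonded to C7 there, so O2-C7 is a new bond as well, joining the aldehyde oxygen to the methylene end of the ether. Two bonds form and none breaks. What happens to the rest? C4-C8 drops to a single bond, C3-O2 drops to a single bond, C5-C7 drops to a single bond, and C8-C3 rises to a double bond.

The product is a six-membered ring with one oxygen in it, running C5, C4, C8, C3, O2, C7 and back to C5. The bromine stays on C8, which now carries the ring double bond to C3. C5 keeps its ethoxy group and is a stereocentre as drawn, with C4 and C7 as its ring neighbours.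

And between the two ends? At the saddle point the six reacting atoms form a ring, and the arrangement is endo. How far along the path does that saddle point lie?

A bond's progress is the share made of its change in Wiberg bond order from end to end of the path; the energies, electronic, in the gas phase, at B3LYP-D3(BJ)/def2-SVP, count from the complex of the two partners. The step has a barrier of 26.5 kcal/mol and a reaction energy of -20.9 kcal/mol. At the saddle point C4-C5 measures 2.08 Å (bond order 0.45) and O2-C7 measures 2.05 Å (bond order 0.37).

At the saddle point the two forming bonds have come 42% of their way on the mean; its class, 165 steps computed alike, has a median of 35%, with eight of ten from 28% to 42%: this step lies at the upper edge of that span, within a point of its end. Halved at the median of their reaction energies, -29.0 kcal/mol, these steps show a median of 30% at the saddle points of the more downhill half and of 39% in the other half: in this class the bonds have come less far at the saddle points of the more downhill steps; this step is of the less downhill half. Its class beside two others computed alike, in the order of their median reaction energies; each gives that median and the median of how far the bonds have come at the saddle points: 410 steps of the kind a 1,3-dipolar cycloaddition of a nitrile sulfide to an alkene: -33.6 kcal/mol, 27%; this step's own class, 165 steps: -29.0 kcal/mol, 35%; 45 steps of the kind a loss of dihydrogen from a cyclohexa-1,4-diene to an arene: -3.4 kcal/mol, 47%.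

Of every 100 steps of this step's class 63 have the bond in C4-C5's place further along at the saddle point, 0 the one in O2-C7's place, and in 37 the two are level or no call can be made; for this step no call can be made. Eight of ten or more of the steps of this step's class keep within 7 points of its median; allow for as much on a next step of the class; less far the more downhill that next step is. At the more reliable ωB97M-V/def2-TZVP the median reaction energy for the 1,3-dipolar cycloaddition of a nitrile sulfide to an alkene would be about -44 kcal/mol in place of -33.6 kcal/mol.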